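Let us begin with what is drawn. On the board stand the nitrone `C/[N+:9]([O-:2])=[CH:3]/c1ccc(F)cc1` and the terminal alkyne `c1coc([C:7]#[CH:6])n1`. In the nitrone, N9 carries a methyl group, a formal plus charge and O2, which carries a formal minus charge. N9 is doubly bonded to C3, and C3 carries one hydrogen and the fluorophenyl ring. In the alkyne, C7 carries the oxazolyl ring, and the terminal carbon C6 carries a hydrogen.

We have to join the ends of the nitrone, O2 and C3, to the ends of the alkyne, C6 and C7, and there are two ways of doing that. The path named substituted carbon at oxygen is drawn as `C/[N+:9]([O-:2])=[CH:3]/c1ccc(F)cc1.c1coc([C:7]#[CH:6])n1>>C[N:9]1[O:2][C:7](c2ncco2)=[CH:6][C@@H:3]1c1ccc(F)cc1`: C3-C6 forms, O2-C7 forms, and the product is `CN1OC(c2ncco2)=C[C@@H]1c1ccc(F)cc1`. The path named substituted carbon at carbon is drawn as `C/[N+:9]([O-:2])=[CH:3]/c1ccc(F)cc1.c1coc([C:7]#[CH:6])n1>>C[N:9]1[O:2][CH:6]=[C:7](c2ncco2)[C@@H:3]1c1ccc(F)cc1`: C3-C7 forms, O2-C6 forms, and the product is `C[N:9]1[O:2][CH:6]=[C:7](c2ncco2)[C@@H:3]1c1ccc(F)cc1`. Each product holds a new ring of five atoms, made of N9, O2, C3, C6 and C7. In each, C3-N9 drops to a single bond and C6-C7 drops to a double bond. In the first product C6 stands between C3 and C7, and in the second product C3 and C7 are neighbours.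

Which way round should the alkyne sit? The forecaster reasoned that the oxazolyl ring would pull density from the triple bond and polarise its vacant orbital toward C6. That pull alone would place O2 on C6. The forecaster judged that pull to be weak. It reasoned that the oxazolyl and fluorophenyl rings would press on each other across a forming C3-C7 bond. The forecaster argued that forming C3-C6 and O2-C7 would keep the two rings apart. The forecaster expected that the substituted carbon at oxygen path would have the lower barrier. It expected a clear gap between the two barriers, with the pull of the oxazolyl ring offsetting part of the advantage.

One convention comes in here: unless something else is named, barriers are counted from the separated molecules and given in electronic energy, in the gas phase, at ωB97M-V/def2-TZVP//B3LYP-D3(BJ)/def2-SVP. Now the direction of the fork. The blind forecast that the substituted carbon at oxygen path would have the lower barrier does not hold: the barrier in electronic energy above the separated molecules at ωB97M-V/def2-TZVP//B3LYP-D3(BJ)/def2-SVP in the gas phase on the substituted carbon at carbon path, 9.2 kcal/mol, is lower than that on the substituted carbon at oxygen path, 13.9 kcal/mol. The blind forecast of 1.8 kcal/mol for the gap by which the substituted carbon at oxygen path would lie below the other, both barriers taken in electronic energy above the separated molecules at ωB97M-V/def2-TZVP//B3LYP-D3(BJ)/def2-SVP in the gas phase, came out 6.5 kcal/mol too large.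

We can now set the two paths side by side: the barrier in electronic energy above the separated molecules at ωB97M-V/def2-TZVP//B3LYP-D3(BJ)/def2-SVP in the gas phase of the substituted carbon at oxygen path lies 4.7 kcal/mol above that of the substituted carbon at carbon path. The substituted carbon at carbon path is favoured over the substituted carbon at oxygen path, of the paths computed.

What about the two products? The reaction energy in electronic energy between the separate, relaxed molecules of the two sides at ωB97M-V/def2-TZVP//B3LYP-D3(BJ)/def2-SVP in the gas phase on the substituted carbon at oxygen path, -48.3 kcal/mol, is higher than that on the substituted carbon at carbon path, -53.3 kcal/mol.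

Next we go to the saddle points, and our measures there need defining: the charges are IAO charges and the bond orders are of Wiberg's kind, in the IAO basis, at B3LYP-D3(BJ)/def2-SVP. Where on the path do the two saddle points sit? The transition state is early in both paths. How far have the forming bonds and the nitrone ends come? The two paths are about the same in the mean share of their change in bond order that the two forming bonds have made, the charge on C3 and the charge on O2, all at the transition state.

Now the balance between the two forming bonds. The synchronicity at the transition state of the substituted carbon at oxygen path, 0.80, is smaller than that at the transition state of the substituted carbon at carbon path, 0.93. O2-C6 and C3-C7 are about equally far along at the transition state of the substituted carbon at carbon path.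

What do the two alkyne carbons carry, the atoms that trade partners between the paths? The saddle point of the substituted carbon at carbon path shows C7 with a charge of -0.14 e at the transition state of the substituted carbon at carbon path and C6 with a charge of -0.11 e. The saddle point of the substituted carbon at oxygen path shows C6 with a charge of -0.22 e at the transition state of the substituted carbon at oxygen path and C7 with a charge of -0.01 e.

One last pair of barriers stands on the board. The barrier in electronic energy above the separated molecules at B3LYP-D3(BJ)/def2-SVP in the gas phase on the substituted carbon at carbon path, 4.9 kcal/mol, is lower than that on the substituted carbon at oxygen path, 9.6 kcal/mol.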